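Which bonds have to be made and which have to change in `CS(=O)(=O)[N:5]=[N+:9]=[N-:8].CC(C)(C)OC[C:3]#[CH:6]>>CC(C)(C)OC[c:3]1[n:8][n:9][n:5](S(C)(=O)=O)[cH:6]1`, how far does the barrier of this step move between two kinds of calculation, and what is to be allowed for on a next step of its class?

The step drawn here, read from left to right, is a 1,3-dipolar cycloaddition of an azide to an alkyne.

N5-C6 and N8-C3 are the two bonds to be made, and no bond has to be broken outright. N5-N9, N9-N8 and C6-C3 remain bonds between the same atoms: N5-N9 and N9-N8 are drawn double in the azide, and C6-C3 is drawn triple in the alkyne. Each of them is a ring bond in the product.

The azide is methanesulfonyl azide. Its three nitrogens run N5, N9, N8. N5 bears the sulfur of the methanesulfonyl group, and that sulfur also carries a methyl group and two doubly bonded oxygens. N9, the middle atom, has a formal positive charge. N8, the terminal atom, has a formal negative charge and bears no substituent.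

The alkyne is a tert-butyl propargyl ether. C3 is its internal carbon, bonded to a methylene group that leads through an oxygen to the tert-butyl group. C6 is its terminal carbon and bears one hydrogen. The substituted end of the azide, N5, is thus joined to the terminal carbon C6, and the bare end of the azide, N8, to the substituted carbon C3.

The product is a five-membered triazole ring with the new bonds N5-C6 and N8-C3. In it N5 bears the methanesulfonyl group, C6 its hydrogen and C3 the tert-butoxymethyl group, and the formal charges are gone.

On geometries from B3LYP-D3(BJ)/def2-SVP throughout: electronic energies in the gas phase, with barriers from the separated molecules. 21.1 kcal/mol at M06-2X/def2-TZVP, 18.3 kcal/mol at ωB97M-V/def2-TZVP: this step's barrier moves by -2.8 kcal/mol between the two. Its class, 125 steps computed alike, has a median of -2.7 kcal/mol for that change, with eight of ten from -3.2 kcal/mol to -2.3 kcal/mol: this step lies inside that span. For a next step of this class computed alike: add the class's median to the barrier at M06-2X/def2-TZVP and allow for 0.5 kcal/mol: so near the sum came to the barrier at ωB97M-V/def2-TZVP in eight of ten or more of these steps. This step's own sum, 18.4 kcal/mol, misses its barrier at ωB97M-V/def2-TZVP by 0.1 kcal/mol: within the allowance.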